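As drawn in `C/[N+:5]([CH2-:1])=[CH:2]\C#N.N#C[C:3]#[CH:9]>>C[N:5]1[CH2:1][C:3](C#N)=[CH:9][C@H:2]1C#N`, a cyano group sits on C2 and another on C3, whereas C1 and C9 bear hydrogens and no cyano group, and a methyl group sits on N5, the nitrogen between C1 and C2. One reactant is a neutral molecule with two formal charges: N5 is positive and doubly bonded to C2, which also carries one hydrogen, and C1 is a negatively charged methylene end attached to N5. The other reactant is an alkyne in which C3 and C9 share the triple bond, with a hydrogen on C9. The two molecules join carbon to carbon at both ends of the three-atom unit formed by C1, N5 and C2. At one end C2-C9 forms, between the cyano-bearing carbon of the charged molecule and the terminal alkyne carbon. At the other end C1-C3 forms, between the methylene carbon and the cyano-bearing alkyne carbon. In the same step C9-C3 drops to a double bond. The product is a five-membered nitrogen ring with one carbon-carbon double bond. In that ring N5 is neutral and singly bonded to C2, which is now a stereocentre.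

For this reaction's class there is a card (a summary in numbers, counted over reactions of one class), made from 39 reactions that we computed ourselves; as drawn, each is a 1,3-dipolar cycloaddition of an azomethine ylide to an alkyne; they all pair an azomethine ylide with a terminal alkyne; the card takes, of each reaction, the path that bonds the substituted carbon of the alkyne to an unsubstituted carbon end of the dipole; they have 7 to 11 non-hydrogen atoms in all. A barrier counts from the separated molecules; all energies are electronic, at ωB97M-V/def2-TZVP//B3LYP-D3(BJ)/def2-SVP in the gas phase. Eight of ten barriers of the card lie between -2.4 kcal/mol and 1.9 kcal/mol; the median is -0.1 kcal/mol. For a member left out, the estimate by the others' median lies 1.7 kcal/mol from its calculated barrier on the mean; it comes within two kcal/mol for 69% of the members. The other members' median gives this reaction -0.1 kcal/mol. This reaction's barrier from the calculation itself is -2.4 kcal/mol. Counted from the separated molecules this barrier is negative: the two first bind to a complex, and the saddle point still lies below where they started. Held against the range that eight in ten of the card's barriers fill, this barrier lies at its lower edge, within 0.1 kcal/mol of that end. By 2.3 kcal/mol the estimate is too high: a miss larger than the card's mean error, 1.7 kcal/mol. Of the two forming bonds the card counts, in each reaction, the shorter and the longer; at the saddle point, the card has the shorter forming bond (C2-C9 here) between 2.39 Å and 2.53 Å in eight of ten reactions and estimates 2.51 Å; calculated: 2.33 Å; the card has the longer forming bond (C1-C3 here) between 2.51 Å and 2.66 Å in eight of ten reactions and estimates 2.55 Å; calculated: 2.57 Å.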